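In `CCC(=O)c1ccc([N:1]2[CH2:6][C:8]2(C#N)C#N)cc1` the atoms N1, C6 and C8 make up a three-membered ring. N1 carries a phenyl ring with a propanoyl group in the para position, C8 carries two cyano groups, and C6 is a methylene carbon with two hydrogens. The two ring carbons therefore differ: one has two hydrogens, the other two cyano groups. The step as drawn is `CCC(=O)c1ccc([N:1]2[CH2:6][C:8]2(C#N)C#N)cc1>>CCC(=O)c1ccc([N+:1](=[CH2:6])[C-:8](C#N)C#N)cc1`.

As drawn, from left to right, this step is a ring opening of an aziridine to an azomethine ylide.

One bond is drawn as breaking, C8-C6, the ring bond between the methylene carbon and the carbon with the cyano groups. N1-C6 rises to a double bond. The drawn product has a positive formal charge on N1 and a negative formal charge on C8, and its three reacting atoms form an open chain. Charges are IAO charges and bond orders are Wiberg bond orders in the IAO basis, at B3LYP-D3(BJ)/def2-SVP.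

The drawing leaves several questions open. How long is C8-C6 at the transition state, and how far has its bond order changed there? How does N1-C6 stand at that point? Does the negative charge drawn on C8 already appear at the transition state? How high is the climb, and where does it end?

The ring bond starts with a C8-C6 distance of 1.52 Å at the reactant end of the path, and the optimised structure of the transition state has a C8-C6 distance of 2.02 Å at the transition state. The same structure carries a bond order of 0.51 for C8-C6, beside a bond order of 1.23 for N1-C6. C8-C6 has made 58% of its change in bond order. This is a central transition state. For the carbon that bears the formal negative charge in the drawn product, the calculation has 0.05 e on C8 at the reactant end of the path and then -0.04 e on C8 at the transition state. The methylene carbon has -0.12 e on C6 at the reactant end of the path and then -0.10 e on C6 at the transition state. The path has a single stage.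

The energies remain. The level is ωB97M-V/def2-TZVP//B3LYP-D3(BJ)/def2-SVP in the gas phase and the energies are given in free energy (harmonic, 1 atm), unless something else is named; a barrier is counted from the reactant at its lowest located minimum. The step has a barrier of 31.2 kcal/mol in free energy (harmonic, 1 atm) above the reactant at its lowest located minimum at ωB97M-V/def2-TZVP//B3LYP-D3(BJ)/def2-SVP in the gas phase. It ends with a 7.1 kcal/mol reaction energy in free energy (harmonic, 1 atm) between the separate, relaxed molecules of the two sides at ωB97M-V/def2-TZVP//B3LYP-D3(BJ)/def2-SVP in the gas phase.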